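In `CC[C:2](=O)[O:9]/[CH:7]=[N:6]/COC>>CC[C:2](=O)[N:6](COC)[CH:7]=[O:9]`, the N6-C2 bond has to form and the O9-C2 bond has to break. The step drawn here, read from left to right, is a Mumm rearrangement. The reactant is an open chain. C2 is a carbonyl carbon bearing an ethyl group and its carbonyl oxygen, and its third partner is O9. O9 is a singly bonded bridge between C2 and C7. C7 bears one hydrogen and is joined to N6 by a double bond. N6 bears a methoxymethyl group through that group's methylene carbon. On this side, N6 has no bond to C2, and O9 and C7 separate the two atoms along the chain. The product is an imide with N6 at its centre, and N6 has three single bonds: to C2, to C7 and to the methylene carbon of the methoxymethyl group. C2 is the carbonyl carbon of a propanoyl group on N6. C7 is the carbon of a formyl group on N6, and O9 is the oxygen of that formyl group. Neither molecule carries a formal charge. C7-O9 rises to a double bond, and C7-N6 drops to a single bond. A reaction energy is the difference between the reactant and the product, each at its lowest located minimum; all energies are electronic energies in the gas phase; one set of geometries, optimised at B3LYP-D3(BJ)/def2-SVP, serves both levels. From B3LYP/def2-SVP to B3LYP-D3(BJ)/def2-SVP this step's reaction energy goes from -16.6 kcal/mol to -19.4 kcal/mol: the reaction energy shifts by -2.8 kcal/mol. For this class (155 counted steps), the shift has its median at -2.5 kcal/mol; -3.3 kcal/mol to -1.1 kcal/mol holds eight of ten; among those counted, this step lies inside that span. For a further step in this class, take 2.5 kcal/mol off its reaction energy at B3LYP/def2-SVP to estimate the one at B3LYP-D3(BJ)/def2-SVP; 1.4 kcal/mol is the margin, that span's farthest reach from its median; such a margin covers the move from one level to the other and says nothing of the error left at the second; in this class the margin exceeds half of the median shift (1.4 kcal/mol against 2.5 kcal/mol): eight of ten counted steps shift the same way, by anything from -3.3 kcal/mol to -1.1 kcal/mol, so the rule gives the direction rather than the size. Worked on this step, -16.6 kcal/mol less 2.5 kcal/mol makes -19.1 kcal/mol, where B3LYP-D3(BJ)/def2-SVP gives -19.4 kcal/mol; the two values lie 0.3 kcal/mol apart, inside the margin; if the 2.5 kcal/mol is left out, the gap comes to 2.8 kcal/mol.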